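Student: How high is the barrier for this step, and how far does that number differ from one level of theory to another?

Tutor: Let us begin with the drawing, before any energy comes in: `Clc1cccc([C:6]#[N+:9][O-:7])c1.N#C[C:2]#[C:8]C#N>>N#C[c:2]1[c:6](-c2cccc(Cl)c2)[n:9][o:7][c:8]1C#N`. On the left, C6 carries a benzene ring with a chlorine on it, and C6 is joined to N9, which in turn carries O7. On the right, C2 and C8 are the two ends of a carbon-carbon triple bond, and each of them bears a cyano group. In the product, C6 still holds the chlorine-bearing ring, C2 and C8 still hold their cyano groups, and C2, C6, N9, O7 and C8 make up a new five-membered ring. As drawn, from left to right, this step is a 1,3-dipolar cycloaddition of a nitrile oxide to an alkyne. Two bonds form, C6-C2 and O7-C8. At the saddle point the reacting atoms form a ring of five atoms.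

The saddle point and the minima on both sides were optimised at B3LYP-D3(BJ)/def2-SVP. Every other level we meet is a single point on those geometries. What barrier does the geometry's own level give? What does each single point give, and how large is its shift? Unless something else is named, an energy here is an electronic energy at B3LYP-D3(BJ)/def2-SVP in the gas phase and a barrier is counted from the separated molecules. For the geometry's own level, the calculation gives an 8.4 kcal/mol barrier at B3LYP-D3(BJ)/def2-SVP in the gas phase, in electronic energy, above the separated molecules. For the whole step there is a reaction energy of -74.0 kcal/mol at B3LYP-D3(BJ)/def2-SVP in the gas phase, in electronic energy, between the separate, relaxed molecules of the two sides.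

Now the single points, one functional after another, and within a functional one basis set after another. The first level on our way offers a 9.3 kcal/mol barrier at PBE0-D3(BJ)/def2-TZVP//B3LYP-D3(BJ)/def2-SVP in the gas phase, in electronic energy, above the separated molecules. Beside it stands a reaction energy of -79.6 kcal/mol at PBE0-D3(BJ)/def2-TZVP//B3LYP-D3(BJ)/def2-SVP in the gas phase, in electronic energy, between the separate, relaxed molecules of the two sides. Set against B3LYP-D3(BJ)/def2-SVP, PBE0-D3(BJ)/def2-TZVP//B3LYP-D3(BJ)/def2-SVP moves the barrier, counted from the separated molecules, by 0.9 kcal/mol: the two values count as about the same; both barriers are in electronic energy in the gas phase.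

The next two levels share a functional and differ in basis set. What does the first of the pair give? The answer is a 12.8 kcal/mol barrier at M06-2X/6-311+G(d,p)//B3LYP-D3(BJ)/def2-SVP in the gas phase, in electronic energy, above the separated molecules. Alongside it comes a reaction energy of -77.3 kcal/mol at M06-2X/6-311+G(d,p)//B3LYP-D3(BJ)/def2-SVP in the gas phase, in electronic energy, between the separate, relaxed molecules of the two sides. Set against B3LYP-D3(BJ)/def2-SVP, M06-2X/6-311+G(d,p)//B3LYP-D3(BJ)/def2-SVP raises the barrier, counted from the separated molecules, by 4.4 kcal/mol; both barriers are in electronic energy in the gas phase. And with the other basis set? Here we find a 14.2 kcal/mol barrier at M06-2X/def2-TZVP//B3LYP-D3(BJ)/def2-SVP in the gas phase, in electronic energy, above the separated molecules. The step as a whole shows a reaction energy of -76.3 kcal/mol at M06-2X/def2-TZVP//B3LYP-D3(BJ)/def2-SVP in the gas phase, in electronic energy, between the separate, relaxed molecules of the two sides. Set against B3LYP-D3(BJ)/def2-SVP, M06-2X/def2-TZVP//B3LYP-D3(BJ)/def2-SVP raises the barrier, counted from the separated molecules, by 5.8 kcal/mol; both barriers are in electronic energy in the gas phase.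

One pair remains, again a single functional with two basis sets. Its first member offers an 11.6 kcal/mol barrier at ωB97X-D/def2-SVP//B3LYP-D3(BJ)/def2-SVP in the gas phase, in electronic energy, above the separated molecules. Next to that stands a reaction energy of -82.1 kcal/mol at ωB97X-D/def2-SVP//B3LYP-D3(BJ)/def2-SVP in the gas phase, in electronic energy, between the separate, relaxed molecules of the two sides. Set against B3LYP-D3(BJ)/def2-SVP, ωB97X-D/def2-SVP//B3LYP-D3(BJ)/def2-SVP raises the barrier, counted from the separated molecules, by 3.2 kcal/mol; both barriers are in electronic energy in the gas phase. Its second member gives a 13.6 kcal/mol barrier at ωB97X-D/def2-TZVP//B3LYP-D3(BJ)/def2-SVP in the gas phase, in electronic energy, above the separated molecules. For the whole step we then read a reaction energy of -77.8 kcal/mol at ωB97X-D/def2-TZVP//B3LYP-D3(BJ)/def2-SVP in the gas phase, in electronic energy, between the separate, relaxed molecules of the two sides. Set against B3LYP-D3(BJ)/def2-SVP, ωB97X-D/def2-TZVP//B3LYP-D3(BJ)/def2-SVP raises the barrier, counted from the separated molecules, by 5.2 kcal/mol; both barriers are in electronic energy in the gas phase.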